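`O=[c:2]1[o:5][n:4][c:8](-[c:3]2ccc(-c3ccccc3)nc2)[o:7]1`

One bond has to form, C3-N4, and three have to break: C3-C8, N4-O5 and C2-O7. Note to self: in the drawing, C8-O7 rises to a double bond, and O5-C2 rises to a double bond as well. The reaction as drawn is `O=[c:2]1[o:5][n:4][c:8](-[c:3]2ccc(-c3ccccc3)nc2)[o:7]1>>O=[C:2]=[O:5].c1ccc(-c2cc[c:3]([N:4]=[C:8]=[O:7])cn2)cc1`. As drawn, from left to right, this step is a loss of carbon dioxide from a dioxazolone to an isocyanate (the Lossen type).

Reading the left side: the reactant is built on a five-membered ring of two carbons, two oxygens and one nitrogen. Going round it, the atoms are C2, O5, N4, C8 and O7, then back to C2. C2 carries a carbonyl oxygen outside the ring. C8 is bonded to C3. The group there is a six-membered ring with one nitrogen, and that ring bears a phenyl group. N4 and C3 are both bonded to C8 in the reactant, so the new bond joins two neighbours of C8.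

Reading the right side: C2 and O5 end up in carbon dioxide, along with the carbonyl oxygen. C8 and O7 end up in the isocyanate, and C3 now holds N4 in place of C8.

Now the path. What follows is electronic energy at B3LYP-D3(BJ)/def2-SVP in the gas phase wherever nothing else is named, with each barrier counted from the minimum at the reactant end of the path. Bond orders are Wiberg bond orders in the IAO basis.

Look at N4-O5 and C2-O7 in the ring, with C3-N4 and C3-C8 beside them: at 24% of the stretch of the path in which the bonds change the electronic energy at B3LYP-D3(BJ)/def2-SVP in the gas phase is 37.3 kcal/mol above the minimum at the reactant end of the path, with C3-N4 at 2.26 Å (bond order 0.07), C3-C8 at 1.51 Å (0.93), N4-O5 at 1.75 Å (0.62), C2-O7 at 1.91 Å (0.40).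

Where does the transition state lie? The transition state lies at 35% of the stretch of the path in which the bonds change. How high does it stand? The calculation gives a barrier in electronic energy above the minimum at the reactant end of the path at B3LYP-D3(BJ)/def2-SVP in the gas phase that comes to 42.0 kcal/mol. Right beside it stands a barrier in electronic energy above the minimum at the reactant end of the path at ωB97M-V/def2-TZVP//B3LYP-D3(BJ)/def2-SVP in the gas phase that comes to 45.0 kcal/mol.

How far have the bond changes come there? Judged by how far the bond changes have come at the transition state, 45% on average (under 40% early, over 60% late), the transition state is central; the per cent of the stretch says where it lies on the way, which is another measure. Which bonds are further along at that point? At the transition state, N4-O5 is further along than C3-N4, and at the transition state, C2-O7 is further along than C3-C8.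

Do the bonds change together or one after the other? Along the path N4-O5 changes before C3-N4, and along the path C3-C8 lags behind C2-O7. The path runs in one stage.

The bond to look at next is C3-N4, with C3-C8 beside it: at 50% of the stretch of the path in which the bonds change the electronic energy at B3LYP-D3(BJ)/def2-SVP in the gas phase is 35.9 kcal/mol above the minimum at the reactant end of the path, with C3-N4 at 1.96 Å (bond order 0.38), C3-C8 at 1.57 Å (0.71), N4-O5 at 2.18 Å (0.10), C2-O7 at 2.29 Å (0.08). At 50% of that stretch the path is not yet at its end: the energy there lies 81.7 kcal/mol above the minimum at the product end of the path. The step as drawn has a reaction energy in electronic energy between the minima at the two ends of the path at B3LYP-D3(BJ)/def2-SVP in the gas phase that comes to -45.8 kcal/mol.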